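Which of the two orientations in which `CC(C)=[S+][O-]` can add across the triple bond of `CC#Cc1cccc(Cl)c1` has the lower barrier, and what sets the two transition states apart?

Start with the groups on the reacting atoms. In `C[C:3](C)=[S+:6][O-:9]`, C3 carries two methyl groups and is doubly bonded to S6. S6 carries O9, and the drawing gives S6 a formal positive charge and O9 a formal negative charge. In `C[C:2]#[C:5]c1cccc(Cl)c1`, the triple bond joins C2, which carries a methyl group, to C5, which carries the chlorophenyl ring.

C3 and O9 are the two atoms that must bond to the alkyne, and the fork lies in which alkyne carbon each one takes. Path 1 is `C[C:3](C)=[S+:6][O-:9].C[C:2]#[C:5]c1cccc(Cl)c1>>C[C:3]1(C)[S:6][O:9][C:5](c2cccc(Cl)c2)=[C:2]1C`. Here C3-C2 forms and O9-C5 forms, giving `CC1=C(c2cccc(Cl)c2)OSC1(C)C`. Path 2 is `C[C:3](C)=[S+:6][O-:9].C[C:2]#[C:5]c1cccc(Cl)c1>>C[C:3]1(C)[S:6][O:9][C:2](C)=[C:5]1c1cccc(Cl)c1`. Here C3-C5 forms and O9-C2 forms, giving `C[C:2]1=[C:5](c2cccc(Cl)c2)[C:3](C)(C)[S:6][O:9]1`. On both paths, C3-S6 drops to a single bond and the triple bond between C2 and C5 drops to a double bond. On both paths the reacting atoms form a ring of five atoms at the transition state.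

The forecaster reasoned that the sulfur-bearing molecule would act as a dipole with C3 and O9 as its two ends. It thought, probably mistakenly, that C3 would be the nucleophilic end and would carry the largest frontier coefficient; in a sulfine such as this, the nucleophilic end is normally the oxygen. The forecaster argued that the aryl ring on C5 would polarise the triple bond and that this would put the acceptor coefficient on C2. On the forecaster's premise, that match should join C3 to C2 and close O9 onto C5, the bonds of path 1. The forecaster also reasoned that path 2 would press the gem-dimethyl carbon C3 against the aryl-bearing carbon and that the two largest groups would meet there. Path 1 should set C3 beside the small methyl group and let the slim oxygen reach C5. The forecaster expected that path 1 would have the lower barrier, and that its gap to path 2 would be that of a matched against a mismatched orientation.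

The level is ωB97M-V/def2-TZVP//B3LYP-D3(BJ)/def2-SVP in the gas phase and the energies are given in electronic energy, unless something else is named; a barrier is counted from the separated molecules. On the order of the two barriers, the blind forecast that path 1 would have the lower barrier does not hold: the barrier in electronic energy above the separated molecules at ωB97M-V/def2-TZVP//B3LYP-D3(BJ)/def2-SVP in the gas phase on path 2, 22.5 kcal/mol, is lower than that on path 1, 26.3 kcal/mol. The blind forecast of 2.5 kcal/mol for the gap by which path 1 would lie below the other, both barriers taken in electronic energy above the separated molecules at ωB97M-V/def2-TZVP//B3LYP-D3(BJ)/def2-SVP in the gas phase, came out 6.3 kcal/mol too large.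

The transition states come next, and by bond order is meant the Wiberg bond order in the IAO basis, at B3LYP-D3(BJ)/def2-SVP. Path 1 joins C3 to C2 and O9 to C5: C3-C2 has made 38% of its change in bond order at the transition state of path 1, and O9-C5 has made 22% of its change in bond order. Put as a plain statement of sequence, at the transition state of path 1, C3-C2 is further along than O9-C5. Path 2 joins the same alkyne carbons the other way round: C3-C5 has made 28% of its change in bond order at the transition state of path 2, and O9-C2 has made 35% of its change in bond order.

With both saddle points described, the verdict can be stated: path 2 is favoured over path 1, of the paths computed, and the barrier in electronic energy above the separated molecules at ωB97M-V/def2-TZVP//B3LYP-D3(BJ)/def2-SVP in the gas phase of path 1 lies 3.8 kcal/mol above that of path 2.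

What separates the two saddle points? Taking the forming bonds as a pair, the mean share of their change in bond order that the two forming bonds have made at the transition state of path 2, 31%, and that at the transition state of path 1, 30%, are about the same. The balance within each pair is the next thing to compare: the synchronicity at the transition state of path 2, 0.89, is larger than that at the transition state of path 1, 0.74. As to the position along the reaction coordinate, the transition state is early in both paths. On the product side, the reaction energy in electronic energy between the separate, relaxed molecules of the two sides at ωB97M-V/def2-TZVP//B3LYP-D3(BJ)/def2-SVP in the gas phase on path 2, -47.1 kcal/mol, is lower than that on path 1, -45.0 kcal/mol. A final comparison returns to the barriers: the barrier in electronic energy above the separated molecules at B3LYP-D3(BJ)/def2-SVP in the gas phase on path 1, 16.4 kcal/mol, is higher than that on path 2, 12.3 kcal/mol.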